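The reactant `C[N:9]1[C:7](=[O:8])[C@@H:3]([CH3:4])[CH2:10]1` is a four-membered ring made of N9, C7, C3 and C10. N9 carries a methyl group and is bonded to the carbonyl carbon C7, whose oxygen is O8. C3 bears the methyl carbon C4, and H4 is one of the hydrogens on C4. C10 is the ring methylene between C3 and N9. In the product `C[N+:9](=[C:7]([OH:8])[CH:3]=[CH2:4])[CH2-:10]` the ring is open. As drawn, C3-C10 breaks, C4-H4 breaks and O8-H4 forms. The drawing also shows that C4-C3 rises to a double bond and that C7-O8 drops to a single bond. N9 is written with a positive formal charge and C10 with a negative one. The reacting atoms form a ring of seven atoms at the transition state.

What would one expect from these structures alone? The forecaster reasoned that the charge-separated product would be very costly in energy, so the transition state should lie toward the product side. The forecaster judged the ring bond between C3 and C10 to be the weakest link and expected it to stretch first. It reasoned that O8 would accept the hydrogen only once that bond was well extended, so the hydrogen transfer should trail. The forecaster concluded that such a sequence would give the path two stages within a single transition state. The forecaster argued that an unactivated methyl group as hydrogen source, a carbanion that it mistakenly took to be left without stabilisation (C10 in the product is one end of an azomethine ylide, stabilised by the adjacent iminium group) and the loss of amide conjugation should each add to the barrier.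

Two conventions are needed to follow the path: what follows is electronic energy at B3LYP-D3(BJ)/def2-SVP in the gas phase wherever nothing else is named, with each barrier counted from the minimum at the reactant end of the path, and the charges are IAO charges and the bond orders are of Wiberg's kind, in the IAO basis.

The top of the profile is the natural place to ask where H4 stands between C4 and O8 and what remains of the ring bond. The calculation gives this answer: 47% into the stretch of the path in which the bonds change, the electronic energy at B3LYP-D3(BJ)/def2-SVP in the gas phase stands at 86.9 kcal/mol above the minimum at the reactant end of the path; O8-H4 is 1.03 Å long (bond order 0.67), C3-C10 is 1.94 Å long (0.59), C4-H4 is 2.11 Å long (0.14). The calculation places this point exactly: the transition state comes at 47% of the stretch of the path in which the bonds change. As to its character, the blind forecast that the transition state would be late holds: judged by how far the bond changes have come, the transition state is late.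

The height of the climb is, by the calculation, a barrier of 86.9 kcal/mol in electronic energy above the minimum at the reactant end of the path at B3LYP-D3(BJ)/def2-SVP in the gas phase. A single-point energy on the same geometry yields a barrier of 87.7 kcal/mol in electronic energy above the minimum at the reactant end of the path at ωB97M-V/def2-TZVP//B3LYP-D3(BJ)/def2-SVP in the gas phase. On the height, the blind forecast of 62.0 kcal/mol for the barrier in electronic energy above the minimum at the reactant end of the path at B3LYP-D3(BJ)/def2-SVP in the gas phase came out 24.9 kcal/mol too low.

The sequence of the bond changes can be taken from the point at which each bond has gone through the middle of its change. For the bond from the methyl carbon to the hydrogen, C4-H4 reaches half of its change at 24% of the stretch of the path in which the bonds change. For the new bond to oxygen, O8-H4 reaches half of its change at 26% of that stretch, and along the path C4-H4 and O8-H4 change together. For the ring bond, C3-C10 reaches half of its change at 54% of the stretch of the path in which the bonds change. On the sequence: the blind forecast that C3-C10 would change before C4-H4 along the path does not hold: along the path C4-H4 changes before C3-C10.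

Beyond the saddle point the thing to look at is the separation of C3 and C10, along with whatever contact H4 still keeps with C4. In the calculation, 75% into the stretch of the path in which the bonds change, the electronic energy at B3LYP-D3(BJ)/def2-SVP in the gas phase stands at 81.6 kcal/mol above the minimum at the reactant end of the path; O8-H4 is 0.98 Å long (bond order 0.78), C3-C10 is 2.19 Å long (0.29), C4-H4 is 2.37 Å long (0.04).

There remains the question of how the path is divided, and here the blind forecast that the path would run in two stages does not hold: the path has a single stage.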